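Two methyl ester groups sit on or next to the reacting atoms of this step: `COC(=O)C[C:6]1=[C:2](C(=O)OC)[C@H:3]2O[C@@H:7]1[CH:8]=[CH:9]2>>COC(=O)C[c:6]1[c:2](C(=O)OC)[cH:3]o[cH:7]1.[CH:9]#[CH:8]`. As drawn, from left to right, this step is a retro-Diels-Alder loss of an alkyne from a 7-oxanorbornadiene to a furan. One ester sits directly on C2, a carbon of the tetrasubstituted C2-C6 double bond. The other stands one atom away from C6: C6 carries a methylene group, and that methylene carries the ester. Neither C2 nor C6 has a hydrogen. C3 and C7 are the two bridgehead carbons; each carries one hydrogen, and each is bonded to the bridging oxygen. C8 and C9 make up the second double bond of the skeleton and carry one hydrogen each, with no other substituent. C8 is bonded to C7, and C9 is bonded to C3. The six-membered carbon ring runs through C2, C3, C9, C8, C7 and C6, and the oxygen spans C3 and C7, closing two five-membered rings. Two bonds break: C3-C9 and C7-C8, the two single bonds that tie the C8-C9 unit to the bridgeheads. Nothing new gets joined, and every other change is a change of bond order. C3-C2 rises to a double bond, C6-C7 rises to a double bond, and C2-C6 drops to a single bond. C8 and C9 leave as acetylene, `C#C`, with a triple bond between them. What stays behind is the five-membered furan ring, `COC(=O)C[c:6]1[cH:7]o[cH:3][c:2]1C(=O)OC`, closed through the old bridging oxygen, with hydrogen on C3 and C7, the ester on C2 and the ester-bearing methylene on C6. Gas phase, electronic energies, barriers from the reactant at its lowest located minimum; the geometries come from B3LYP-D3(BJ)/def2-SVP. Between M06-2X/def2-TZVP and ωB97M-V/def2-TZVP this step's barrier moves by +3.5 kcal/mol: from 38.7 kcal/mol to 42.2 kcal/mol. Eight of ten of the 153 steps of its class computed alike show a move between +3.4 kcal/mol and +4.3 kcal/mol, with a median of +3.8 kcal/mol: this step lies inside that span. What to allow for on a next step of this class computed alike: 0.5 kcal/mol around the barrier at M06-2X/def2-TZVP with the class's median added, as in eight of ten or more of these steps. Held against this step: the sum, 42.5 kcal/mol, lies 0.3 kcal/mol from the barrier at ωB97M-V/def2-TZVP, 42.2 kcal/mol: inside the allowance.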